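The molecule `C/[N:3]=[CH:5]/N` carries a methyl group on N3 and an amino group on C5, and these two atoms are joined by a double bond. The molecule `N[NH:1][CH:9]=O` carries an amino group on N1, and N1 is bonded to the formyl carbon C9. Each of the carbons C5 and C9 holds one hydrogen. The step as drawn is `C/[N:3]=[CH:5]/N.N[NH:1][CH:9]=O>>C[N:3]([C@H:5](N)[CH:9]=O)[NH:1]N`. Read from the two sides, C5-C9 forms, N3-N1 forms, N1-C9 breaks, and C5-N3 drops to a single bond. In the product the formyl group sits on C5, and N1 sits on N3 with its amino group. C5 keeps its own amino group and N3 keeps its methyl group. N3, C5, C9 and N1 are the four atoms of the ring at the transition state.

From these groups the forecaster expected the amino group on C5 to push electron density onto that carbon, which is probably mistaken, as that density goes mainly to N3. The forecaster reasoned that C5 should then act as a carbon nucleophile toward C9, mistaking C5 for the nucleophilic end, which in this amidine is N3. The forecaster judged that C9 would be the most electrophilic site present. The C5-C9 contact was expected to develop first, and N1-C9 was expected to lengthen only once C9 had pyramidalised. The path should pass through one saddle in two stages: carbon-carbon bond formation and then the shuttle of nitrogen. The forecaster concluded that the transition state would be late because the nitrogen transfer would still lie ahead at the saddle, but this reasoning is mistaken, as a change that still lies ahead argues for an earlier transition state. The forecaster argued that a four-membered transition state with no charge separation to exploit should be costly.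

For the energies that follow, barriers are counted from the complex of the two partners; unless something else is named they are given in electronic energy, in the gas phase, at B3LYP-D3(BJ)/def2-SVP. By bond order is meant the Wiberg bond order in the IAO basis. The atoms to watch are C5, C9, N3 and N1. 1% into the stretch of the path in which the bonds change, the electronic energy at B3LYP-D3(BJ)/def2-SVP in the gas phase stands at 51.6 kcal/mol above the complex of the two partners; C5-C9 is 2.23 Å long (bond order 0.06), N3-N1 is 2.34 Å long (0.01), N1-C9 is 1.40 Å long (1.12). Where does the transition state lie? The transition state comes at 28% of the stretch of the path in which the bonds change. The climb to that saddle point comes out as a barrier in electronic energy above the complex of the two partners at B3LYP-D3(BJ)/def2-SVP in the gas phase that comes to 92.0 kcal/mol. Beside it stands a barrier in electronic energy above the complex of the two partners at ωB97M-V/def2-TZVP//B3LYP-D3(BJ)/def2-SVP in the gas phase that comes to 95.4 kcal/mol. The blind forecast of 45.0 kcal/mol for the barrier in electronic energy above the complex of the two partners at B3LYP-D3(BJ)/def2-SVP in the gas phase was 47.0 kcal/mol too low. As for its position, the blind forecast that the transition state would be late does not hold: judged by how far the bond changes have come, the transition state is central. At the transition state, N1-C9 is less advanced than C5-C9, and at the transition state, N3-N1 and N1-C9 are about equally far along.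

Do the bonds change together or one after the other? The blind forecast that C5-C9 would change before N1-C9 along the path holds: along the path N1-C9 lags behind C5-C9. In the calculation, C5-C9 reaches half of its change at 23% of the stretch of the path in which the bonds change, N3-N1 reaches half of its change at 33% of that stretch, and N1-C9 reaches half of its change at 44% of that stretch. Now the shape of the path. The blind forecast that the path would run in two stages does not hold: along the path the bonds change in one stage. The next bond to ask about is N3-N1. 50% into the stretch of the path in which the bonds change, the electronic energy at B3LYP-D3(BJ)/def2-SVP in the gas phase stands at 80.0 kcal/mol above the complex of the two partners; C5-C9 is 1.59 Å long (bond order 0.86), N3-N1 is 1.78 Å long (0.76), N1-C9 is 1.71 Å long (0.56). At 50% of that stretch the path is not yet at its end: the energy there lies 36.8 kcal/mol above the minimum at the product end of the path. The step has a reaction energy of 43.2 kcal/mol in electronic energy between the minima at the two ends of the path at B3LYP-D3(BJ)/def2-SVP in the gas phase.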